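Question: in `C[Si](C)(C)[C@H:4]([CH:3]=[CH2:9])[O:8][C:5]#[N:6]>>C[Si](C)(C)/[CH:4]=[CH:3]/[CH2:9][N:6]=[C:5]=[O:8]`, which has come furthest at the transition state, the bond from the cyanate oxygen to the silyl-bearing carbon or the new bond from the cyanate nitrogen to the vinyl end?

Answer: the reactant `C[Si](C)(C)[C@H:4]([CH:3]=[CH2:9])[O:8][C:5]#[N:6]` is an allyl cyanate with a trimethylsilyl group on the carbon that holds the oxygen. The product `C[Si](C)(C)/[CH:4]=[CH:3]/[CH2:9][N:6]=[C:5]=[O:8]` is an allyl isocyanate with the silyl group on the alkene. N6-C9 forms and O8-C4 breaks, and the reacting atoms make a ring of six at the transition state.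

In the order reactant end of the path, transition state, product end, the bonds that change have these Wiberg orders (IAO basis, at B3LYP-D3(BJ)/def2-SVP): N6-C9 0.00, 0.15, 0.98; O8-C4 0.84, 0.36, 0.00; C5-O8 1.18, 1.47, 1.87; C4-C3 1.04, 1.34, 1.94; N6-C5 2.75, 2.44, 2.00; C3-C9 1.94, 1.64, 1.01. For the bond asked about, among the bonds that form or break the one furthest along at the transition state is O8-C4, which breaks, at 57% of its change in bond order; the one least far along is N6-C9, which forms, at 15%. O8 is the oxygen of the cyanate group and C4 the carbon next to silicon; N6 is the terminal nitrogen of the cyanate group. A synchronicity of 1 would mean that the bonds that form or break (N6-C9 and O8-C4) have all gone through the same share of their change in bond order at the transition state; it is 0.41, and the bonds that only change their order are not counted in it. In the mode that belongs to the single imaginary frequency of 238i cm-1 at the transition state, N6-C9 and O8-C4 share the stretching of the two forming and breaking bonds about evenly: 50% and 50%.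

Again reactant end, transition state, product end of the path: the labelled atoms' IAO charges, at B3LYP-D3(BJ)/def2-SVP, in e: N6 -0.32, -0.40, -0.31; C5 0.30, 0.35, 0.49; O8 -0.30, -0.40, -0.37; C4 -0.18, -0.23, -0.42; C3 -0.14, -0.16, -0.12; C9 -0.27, -0.15, -0.12. C9 is the terminal methylene carbon of the vinyl group, joined to C3 in the reactant and to N6 in the product, and on the way to the transition state C9 has become more positive by 0.12 e: the largest such shift among the labelled atoms. The Wiberg orders of an atom's own changing bonds, summed at the reactant end of the path, then at the transition state, then at the product end: C9 (N6-C9 and C3-C9): 1.94, 1.79, 1.99, with its lowest value at the transition state. For this shift of the cyanate group across the allyl unit the calculation gives a barrier of 16.2 kcal/mol in electronic energy above the reactant at its lowest located minimum at ωB97M-V/def2-TZVP//B3LYP-D3(BJ)/def2-SVP in the gas phase.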